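`CC(=O)[C:2]#[N+:8][O-:4].CC(=O)N(C)[CH:9]=[CH2:1]`

Student: How high is the barrier when these two molecules close a ring, and what does the transition state look like?

Tutor: On seeing the structures, the forecaster thought of an addition in which the three-atom unit C2, N8, O4 would lay itself across the double bond C9-C1 in one go. Before I go on with that reasoning, let me fix the names: partner A is `CC(=O)[C:2]#[N+:8][O-:4]`, which bears C2, O4 and N8, and partner B is `[CH2:1]=[CH:9]N(C)C(C)=O`, which bears C1 and C9. The whole change, with labels, is `CC(=O)[C:2]#[N+:8][O-:4].CC(=O)N(C)[CH:9]=[CH2:1]>>CC(=O)N(C)[C@@H:9]1[C:2](C(C)=O)=[N:8][O:4][CH2:1]1`. As drawn, C2-C9 forms and O4-C1 forms, and the product `CC(=O)C1=NOC[C@@H]1N(C)C(C)=O` holds a ring of five atoms.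

Now the rest of the reasoning. The forecaster argued that the acetyl group on C2 should pull electrons out of partner A and bring its empty orbital down. It reasoned that the amide nitrogen on C9 would push electron density toward C1. The two partners were thought to suit each other as giver and taker, so the barrier was expected to be small. Some of the cost, the forecaster reasoned, would come from bending partner A and from twisting partner B. On the lengths, the forecaster expected the two new bonds to be unequally developed. It reasoned that carbon-carbon contacts should engage at longer range than carbon-oxygen ones, so that C2-C9 would be the shorter and O4-C1 would trail somewhat. The forecaster judged that the reaction would release much energy, and that the transition state should therefore look like the starting molecules.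

Let us go through the computed results one thing at a time, geometry first. At the optimised saddle point, where the reacting atoms form a ring of five, one finds C2-C9 at 2.19 Å at the transition state. The forecast of 2.20 Å for C2-C9 is 0.01 Å longer than the calculated value and counts as a hit. The other new contact is O4-C1 at 2.37 Å. On this second distance, the forecast of 2.35 Å for O4-C1 is 0.02 Å shorter than the calculated value and counts as a hit. For scale, the finished ring has C2-C9 at 1.52 Å at the product end of the path and O4-C1 at 1.45 Å.

How far have the bonds come by then? One convention is needed to answer: the bond orders are of Wiberg's kind, in the IAO basis and the charges are IAO charges, at B3LYP-D3(BJ)/def2-SVP. With that settled, C2-C9 stands at 31% of its change in bond order at the transition state, and O4-C1 stands at 24% of its change in bond order. Over the pair, the two forming bonds have made 27% of their change in bond order on average. As to where the saddle point lies along the way, the blind forecast that the transition state would be early holds: this is an early transition state.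

Electrons also pass between the two molecules: partner A has taken up 0.12 e of charge at the transition state. The frontier orbitals can be set beside this, for the gap from the HOMO of partner A to the LUMO of partner B at B3LYP-D3(BJ)/def2-SVP, 7.4 eV, is larger than the gap from the HOMO of partner B to the LUMO of partner A at B3LYP-D3(BJ)/def2-SVP, 3.9 eV.

Now the energies, and again a convention comes in: what follows is electronic energy at ωB97M-V/def2-TZVP on geometries from B3LYP-D3(BJ)/def2-SVP in the gas phase wherever nothing else is named, with each barrier counted from the separated molecules. The cost of reshaping the two molecules can be looked at separately, and here the electronic distortion energy of partner B at B3LYP-D3(BJ)/def2-SVP in the gas phase, 7.2 kcal/mol, is smaller than that of partner A, 22.0 kcal/mol. Against that cost stands an electronic interaction energy of -18.1 kcal/mol between the two distorted partners at the transition state at B3LYP-D3(BJ)/def2-SVP in the gas phase. The ring closure as a whole has a reaction energy in electronic energy between the separate, relaxed molecules of the two sides at ωB97M-V/def2-TZVP//B3LYP-D3(BJ)/def2-SVP in the gas phase that comes to -48.0 kcal/mol. That leaves your question about the height, where the calculation arrives at a barrier of 16.1 kcal/mol in electronic energy above the separated molecules at ωB97M-V/def2-TZVP//B3LYP-D3(BJ)/def2-SVP in the gas phase. Set against this number, the blind forecast of 9.0 kcal/mol for the barrier in electronic energy above the separated molecules at ωB97M-V/def2-TZVP//B3LYP-D3(BJ)/def2-SVP in the gas phase lies 7.1 kcal/mol under the calculated value.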